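In `C[C:8](C)=[O+:5][O-:1].Fc1ccccc1C[NH2:3]>>C[C:8](C)([O:5][OH:1])[NH:3]Cc1ccccc1F`, C8-N3 and O1-H3 have to form and N3-H3 has to break. As drawn, from left to right, this step is an addition of an N-H bond across a carbonyl oxide. Here partner A is `C[C:8](C)=[O+:5][O-:1]`, which bears O1, O5 and C8, and partner B is `[NH2:3]Cc1ccccc1F`, which bears N3 and H3.

What sits on the reacting atoms? C8 carries two methyl groups and a double bond to O5, which bears the positive formal charge. O5 is joined to O1, which bears the negative one. C8-O5 drops to a single bond in the same step. N3 carries H3, a second hydrogen and a methylene group, and the benzene ring on that methylene has a fluorine on the neighbouring ring carbon. H3 has to travel from N3 to O1, two atoms that are not bonded to each other. Does it travel while N3 attaches to C8, or does one of the three changes run ahead of the others?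

What does the saddle point look like? The optimised structure has C8-N3 at 2.15 Å and O1-H3 at 1.88 Å and N3-H3 at 1.04 Å at the transition state. The path opens with N3-H3 measuring 1.03 Å at the reactant end of the path. It closes with C8-N3 measuring 1.46 Å at the product end of the path and O1-H3 measuring 0.99 Å.

For the bonding, bond orders are Wiberg bond orders in the IAO basis and charges are IAO charges, at B3LYP-D3(BJ)/def2-SVP. How far has each bond come at the saddle point? C8-N3 stands at 30% of its change in bond order at the transition state, while O1-H3 stands at 4% of its change in bond order. For the bond that breaks, N3-H3 stands at 5% of its change in bond order. Across the set, the three forming and breaking bonds have made 13% of their change in bond order on average. As for the sequence, along the path O1-H3 lags behind C8-N3, and along the path O1-H3 and N3-H3 change together. Where between reactant and product does this point lie? Here the transition state is early, and the path has a single stage.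

Which partner gives electrons on the way to this structure? In the calculation, partner B has given up 0.17 e of charge at the transition state, and partner A has taken up 0.17 e of charge at the transition state. The atom that attacks appears as N3 with a charge of -0.56 e at the reactant end of the path and as N3 with a charge of -0.45 e at the transition state. The frontier orbitals speak to the same question: the gap from the HOMO of partner A to the LUMO of partner B at B3LYP-D3(BJ)/def2-SVP, 5.6 eV, is larger than the gap from the HOMO of partner B to the LUMO of partner A at B3LYP-D3(BJ)/def2-SVP, 4.8 eV.

What does it cost to bend each partner into shape? For the energies, unless the sentence names something else, read every energy as electronic energy at PBE0-D3(BJ)/def2-SVP on geometries from B3LYP-D3(BJ)/def2-SVP in the gas phase and every barrier as measured from the separated molecules. The electronic distortion energy of partner B at B3LYP-D3(BJ)/def2-SVP in the gas phase, 4.8 kcal/mol, is smaller than that of partner A, 13.6 kcal/mol. Against that cost stands an electronic interaction energy of -26.4 kcal/mol between the two distorted partners at the transition state at B3LYP-D3(BJ)/def2-SVP in the gas phase.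

How high is the step, then? The calculation puts it at a barrier of -7.7 kcal/mol at PBE0-D3(BJ)/def2-SVP//B3LYP-D3(BJ)/def2-SVP in the gas phase, in electronic energy, above the separated molecules. The same saddle point has a barrier of 6.2 kcal/mol at PBE0-D3(BJ)/def2-SVP//B3LYP-D3(BJ)/def2-SVP in the gas phase, in electronic energy, above the complex of the two partners. The depth of the complex is no sharp number here: in a double-zeta basis close partners borrow each other's basis functions, and that lowers both the complex and the transition state by a few kcal/mol against the separated molecules. The minus sign means that the saddle point lies below the separated molecules, which first bind to a complex 13.9 kcal/mol below them.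

Where does the step end? In `C[C:8](C)([NH:3]Cc1ccccc1F)[O:5][OH:1]`, C8 carries N3, O5 and the two methyl groups, and O1 carries the former H3. For this product the calculation arrives at a reaction energy of -47.7 kcal/mol at PBE0-D3(BJ)/def2-SVP//B3LYP-D3(BJ)/def2-SVP in the gas phase, in electronic energy, between the separate, relaxed molecules of the two sides.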